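The bonds to be made and broken are read from the labelled reaction: `O=[S@@:1]1[CH2:8][CH:9]=[CH:5][C@@H:3](c2cccc(Cl)c2)[O:2]1>>O=[S:1]=[O:2].Clc1cccc(/[CH:3]=[CH:5]\[CH:9]=[CH2:8])c1`. The step drawn here, read from left to right, is a retro-hetero-Diels-Alder loss of sulfur dioxide from a sultine to a diene. The left side is one molecule, a ring of six atoms that runs S1, O2, C3, C5, C9, C8 and closes back on S1. The right side holds two molecules: sulfur dioxide, made up of S1, O2 and the unlabelled oxygen, and an open-chain diene whose four carbons run C8, C9, C5, C3. C8-S1 breaks, and C3-O2 breaks; these cuts open the ring at two places, one on either side of the sulfur-oxygen link. No bond joins atoms that stand apart on the left. C8-C9 rises to a double bond, and C5-C3 rises to a double bond. C9-C5 drops to a single bond. O2-S1 rises to a double bond. The unlabelled oxygen is already double-bonded to S1 in the sultine. C8 is a methylene group in the ring and a terminal methylene end in the diene. C3 carries the meta-chlorophenyl group. S1 and C3 are drawn as stereocentres on the left, and neither is one on the right. The C5-C3 double bond is drawn Z, with the meta-chlorophenyl group and C9 on one side. For both reaction energies the reactant side's energy is taken off the product side's: a difference between the separate, relaxed molecules of the two sides; the class is one in which one molecule becomes two; geometries, harmonic frequencies and energies are all computed at B3LYP-D3(BJ)/def2-SVP in the gas phase; each species counts as an ideal gas at 1 atm, 298.15 K. A correction of -15.4 kcal/mol leads from this step's reaction energy of 12.4 kcal/mol in electronic energy to -3.0 kcal/mol in free energy. -13.4 kcal/mol is the entropy term by itself: splitting one molecule into two trades vibration for translation and rotation; the remaining -2.0 kcal/mol of the correction comes from zero-point energy and thermal enthalpy. Leaving the class aside and counting all 8,144 computed steps in which one molecule becomes two, none larger than 24 non-hydrogen atoms, the median of the corrections is -15.1 kcal/mol and four in five fall between -17.1 kcal/mol and -13.3 kcal/mol; without a class to go by, the estimate is the electronic reaction energy less 15.1 kcal/mol, give or take 2.0 kcal/mol. That margin comes from the steps counted, most of which lose a small molecule, and does not hold for every class: many steps that split a molecule take off about 18 kcal/mol. Narrowed to this class (326 counted steps) the median correction is -16.3 kcal/mol and four in five fall between -17.0 kcal/mol and -15.7 kcal/mol; this step lies over that range. The reaction energy in free energy of a further step of this class is estimated by its electronic reaction energy less 16.3 kcal/mol, the margin being 0.7 kcal/mol, that range's farthest reach from its median; both margins are on the correction between the two kinds of energy, neither on the level's own error. On this step, by the count of molecules alone, 12.4 kcal/mol less 15.1 kcal/mol gives -2.7 kcal/mol, 0.3 kcal/mol from the computed -3.0 kcal/mol: inside the count's margin of 2.0 kcal/mol. The class's rule yields 12.4 kcal/mol less 16.3 kcal/mol, that is -3.9 kcal/mol, and leaves 0.9 kcal/mol to the computed -3.0 kcal/mol: outside the class's margin of 0.7 kcal/mol; here the coarser rule comes nearer.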